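`O=[C:4]=[C:2](F)F.CC(C)(Br)[C:9]#[CH:7]`

Two bonds have to form, C2-C9 and C4-C7, and the drawing for this note is `O=[C:4]=[C:2](F)F.CC(C)(Br)[C:9]#[CH:7]>>CC(C)(Br)[C:9]1=[CH:7][C:4](=O)[C:2]1(F)F`. Neither side loses an atom, and nothing is drawn as breaking outright. C2-C4 drops to a single bond, and C7-C9 drops to a double bond.

The step drawn here, read from left to right, is a [2+2] cycloaddition of a ketene with an alkyne to a cyclobutenone.

Partner A is `O=[C:4]=[C:2](F)F`, which bears C2 and C4, and partner B is `[CH:7]#[C:9]C(C)(C)Br`, which bears C7 and C9.

Now the neighbours of the reacting atoms. C2 carries two fluorines. C4 carries the oxygen and ends up as the carbonyl carbon of the ring. C7 carries a hydrogen. C9 carries a carbon with two methyl groups and a bromine. The product ring has four members, and the carbon with the bromine stays outside it. Read from the drawing, the fluorinated carbon pairs with the substituted alkyne carbon, and the carbonyl carbon pairs with the alkyne carbon that bears the hydrogen.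

Open questions. Do the two new bonds build at the same pace, or does one run ahead? Which partner hands electrons to the other? What does it cost to bend each partner into shape, and how high is the barrier?

Start with the geometry of the saddle point. The optimised structure has 2.82 Å for C2-C9 and 2.00 Å for C4-C7 at the transition state. For scale, the other end of the path has a C2-C9 distance of 1.53 Å at the product end of the path and a C4-C7 distance of 1.49 Å.

Distances alone leave the progress of each bond open, so bond orders come next. The charges are IAO charges and the bond orders are of Wiberg's kind, in the IAO basis, at B3LYP-D3(BJ)/def2-SVP. Which of the two new bonds has come further? The bond order of C2-C9 at the transition state, 0.07, is smaller than that of C4-C7, 0.33. Counted against the product, C2-C9 has covered 7% of the way to its product bond order at the transition state, and C4-C7 has covered 31% of the way to its product bond order. The two old multiple bonds carry a C2-C4 bond order of 1.48 and a C7-C9 bond order of 2.48.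

Where does that place the saddle point between the two ends? On average the two forming bonds stand at 19% of their change in bond order, and this is an early transition state. And the sequence along the whole path? Along the path C2-C9 lags behind C4-C7. The path runs in two stages through a single transition state, with no minimum between them.

Now the electrons. Across the pair, partner B has given up 0.21 e of charge at the transition state, and partner A has taken up 0.21 e of charge at the transition state. On the orbital side, the gap from the HOMO of partner B to the LUMO of partner A at B3LYP-D3(BJ)/def2-SVP, 4.5 eV, is smaller than the gap from the HOMO of partner A to the LUMO of partner B at B3LYP-D3(BJ)/def2-SVP, 5.6 eV.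

Next, the price of bending the partners. Here the level is ωB97M-V/def2-TZVP//B3LYP-D3(BJ)/def2-SVP in the gas phase, energies are told in electronic energy with zero-point energy and a barrier is measured from the separated molecules, save where something else is named. In the calculation, the electronic distortion energy of partner A at B3LYP-D3(BJ)/def2-SVP in the gas phase, 13.3 kcal/mol, is larger than that of partner B, 2.6 kcal/mol. Against that cost stands an electronic interaction energy of -15.0 kcal/mol between the two distorted partners at the transition state at B3LYP-D3(BJ)/def2-SVP in the gas phase.

How high is the barrier? The calculation gives a barrier of 6.2 kcal/mol above the separated molecules, in electronic energy with zero-point energy at ωB97M-V/def2-TZVP//B3LYP-D3(BJ)/def2-SVP in the gas phase. And where does the step end? The computed end point is a reaction energy of -71.0 kcal/mol between the separate, relaxed molecules of the two sides, in electronic energy with zero-point energy at ωB97M-V/def2-TZVP//B3LYP-D3(BJ)/def2-SVP in the gas phase.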